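Look at the board with me and read it from the left: `C=CCO[c:3]1c(C(=O)c2cccnc2)cc[cH:1][cH:9]1.F[C:5](F)F>>C=CCO[C:3]1C(C(=O)c2cccnc2)=CC=[CH:1][C@@H:9]1[C:5](F)(F)F`. The forecaster thought of an electrophilic radical meeting a ring that the oxygen had made rich in electrons. The drawing shows an addition of a small carbon radical to a ring carbon of a six-membered aromatic ring. What can you read off the drawing? One bond forms, C9-C5, and nothing breaks. C9 is bonded to C3 and C1, and C3 carries the allyloxy group. In the product C9 bears the trifluoromethyl group, and C3-C9 and C9-C1 each drop to a single bond.

So what would somebody with only these structures say about the barrier? The forecaster reasoned that the step should be strongly exothermic. It reasoned that a strong carbon-carbon bond would be gained at the cost of only part of the ring's stabilisation. The forecaster expected attack at C9 to put unpaired spin on C3, where the oxygen lone pair should stabilise it. The forecaster argued that polar charge transfer should help as well, and that the aroyl group should only lower the ring's nucleophilicity somewhat. Addition to plain benzene was thought to need only a low barrier, and the alkoxy group should trim it slightly. A weak attraction between the large substrate and the radical should also help. The forecaster concluded that the transition state should come early and that the barrier should be low. And the forming bond? The forecaster inferred that C9-C5 should be long in such a transition state.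

Now to the calculation. One thing before any energy: barriers start from the isolated molecules, in gas-phase electronic energy. The origin of energies and geometries is a neural network potential, OrbMol v2.

What does the whole step release? This step has a reaction energy of -22.6 kcal/mol, between the separate, relaxed molecules of the two sides. And how high is the climb? This step has a 2.9 kcal/mol barrier. The blind guess of 3.0 kcal/mol for the barrier lies 0.1 kcal/mol over the calculated value. The path was followed from one starting conformer.

Where do the ring bonds stand? In the calculation you find a C3-C9 separation of 1.39 Å at the reactant end of the path, C3-C9 at 1.42 Å at the saddle and C3-C9 at 1.50 Å in the path's last minimum. The neighbouring ring bond shows a C9-C1 distance of 1.39 Å at the start of the path, C9-C1 at 1.41 Å in the transition structure and C9-C1 at 1.50 Å at the path's end.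

And the new bond itself? The optimised structures have C9-C5 at 1.54 Å at the path's end. Beside it stands C9-C5 at 2.19 Å at the transition state. The forecast of 2.38 Å for C9-C5 is 0.19 Å longer than the calculated value. The potential aims to copy ωB97M-V in def2-TZVPD. To match DFT on steps of this kind, the energy of the separated reactants was raised by four tenths of a kcal/mol.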